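Groups at the reacting atoms, as drawn in `FC(F)[C:2]#[N+:6][S-:8].C[C:7](C)=[N:5]CC#N>>C[C:7]1(C)[S:8][N:6]=[C:2](C(F)F)[N:5]1CC#N`: C2 carries a difluoromethyl group, C7 carries two methyl groups, and N5 carries a cyanomethyl group. The step drawn here, read from left to right, is a 1,3-dipolar cycloaddition of a nitrile sulfide to an imine.

Left side, the nitrile sulfide: an open chain of C2, N6 and S8, with C2-N6 drawn as a triple bond, a formal plus charge on N6 and a formal minus charge on the terminal S8. Left side, the imine: an open-chain molecule with C7 and N5 joined by a double bond. Right side: one molecule, a five-membered ring running C2, N5, C7, S8, N6 and back to C2, with no formal charges. Two bonds form. C2-N5 joins the carbon bearing the difluoromethyl group to the imine nitrogen. S8-C7 joins the sulfur to the imine carbon. No bond breaks as drawn. N5-C7 drops to a single bond, and C2-N6 is drawn as a double bond in the ring. In the product, C7 has four single bonds, to its two methyl groups, S8 and N5. N5 has three single bonds, to C2, C7 and its cyanomethyl group.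

The geometries come from B3LYP-D3(BJ)/def2-SVP and stay the same at both levels; all energies are electronic energies in the gas phase; by reaction energy is meant the difference between the separate, relaxed molecules of the two sides. For this step the calculation gives a reaction energy of -49.7 kcal/mol at B3LYP-D3(BJ)/def2-SVP and of -42.4 kcal/mol at B3LYP-D3(BJ)/def2-TZVP; the shift is +7.3 kcal/mol. Among the 69 steps counted for this class, shifts run from +3.6 kcal/mol to +6.6 kcal/mol in eight cases of ten, with a median of +5.1 kcal/mol; among those counted, this step lies over that span. Given a further step of the class, the reaction energy at B3LYP-D3(BJ)/def2-TZVP is estimated as the one at B3LYP-D3(BJ)/def2-SVP plus 5.1 kcal/mol; the margin is 1.5 kcal/mol, that span's farthest reach from its median; what the margin covers is the shift's spread among the counted steps, not the error of either level. Applied to this step, the rule turns -49.7 kcal/mol into -44.6 kcal/mol (plus 5.1 kcal/mol); at B3LYP-D3(BJ)/def2-TZVP the calculation gives -42.4 kcal/mol, a gap of 2.2 kcal/mol, outside the margin. This step's reaction energy is better taken from ωB97M-V/def2-TZVP, which on the same geometries gives -53.3 kcal/mol.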